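`CCC(=O)C(C)(C)[c:9]1[n:2][s:4][c:1](=O)[o:6]1>>CCC(=O)C(C)(C)[C:9]#[N+:2][S-:4].O=[C:1]=[O:6]`

`COC(OC)C(C)(C)[c:9]1[n:2][s:4][c:1](=O)[o:6]1>>COC(OC)C(C)(C)[C:9]#[N+:2][S-:4].O=[C:1]=[O:6]`

One class holds both reactions shown: taken from left to right as drawn, either one is a loss of carbon dioxide from a 1,3,4-oxathiazol-2-one to a nitrile sulfide.

Common to the propanoyl member and the dimethoxymethyl member is a five-membered ring of C9, N2, S4, C1 and O6, with a carbonyl oxygen outside the ring on C1. This ring stands on the left-hand side of each reaction as part of one molecule; two molecules stand on the right-hand side. One is carbon dioxide, built from C1, O6 and the carbonyl oxygen. The other is the nitrile sulfide, an open chain of C9, N2 and S4, drawn with a positive charge on N2 and a negative charge on S4. In both reactions C9-O6 and S4-C1 break, and the ring is gone. C1-O6 rises to a double bond, and C9-N2 rises from the double bond of the ring to a triple bond. C9 carries a carbon with two methyl groups, and that carbon bears the one group that is changed: a propanoyl group in the propanoyl member, a dimethoxymethyl group in the dimethoxymethyl member. This group stands further off from the atoms whose bonds change: one carbon lies between it and C9 on both sides, and on the right-hand side it belongs to the nitrile sulfide.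

Structures are not part of the comparison: reactants and products are those of B3LYP-D3(BJ)/def2-SVP, and so are the harmonic frequencies; for both members the reaction energy is taken between the separate, relaxed molecules of the two sides, right-hand side less left-hand side; what is compared throughout is the reaction energy at B3LYP-D3(BJ)/def2-SVP in the gas phase; which member has the lower, that is the more negative, reaction energy is said only for differences above 1.0 kcal/mol; free energy is meant at 298.15 K, with each molecule as an ideal gas at 1 atm; two product molecules have more free motion than the one reactant had, and only the free energy counts that gain of entropy.

In electronic energy, 16.4 kcal/mol is computed as the reaction energy of the propanoyl member, 15.2 kcal/mol as that of the dimethoxymethyl member: a difference of 1.2 kcal/mol, and the dimethoxymethyl member lies lower.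

In free energy the reaction energy of the propanoyl member is 1.6 kcal/mol and that of the dimethoxymethyl member 1.0 kcal/mol: too close to call, the difference being 0.6 kcal/mol.

Run the dimethoxymethyl member's reaction forwards and the propanoyl member's backwards, on paper: the energy of that exchange is the dimethoxymethyl member's reaction energy less the propanoyl member's.

On going from electronic energy to free energy the reaction energy of the propanoyl member shifts by -14.8 kcal/mol, the one of the dimethoxymethyl member by -14.2 kcal/mol: the difference goes from -1.2 kcal/mol to -0.6 kcal/mol, a change of 0.6 kcal/mol.

In this class, where 189 pairs of 157 reactions are counted, signs aside, the median is 14.0 kcal/mol for a reaction energy's shift and 0.2 kcal/mol for a difference's change, and 0.5 kcal/mol bounds the change in eight pairs out of ten; a lower member is named in electronic energy in 50 pairs; in free energy that member stays lower in 43, gives way in none, and the call is too close in 7; this pair is part of that count.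

Given a further pair from this class, take the difference in free energy to be its value in electronic energy: within 0.5 kcal/mol of that value eight times out of ten; the lower member stays the lower in 43 of 50 pairs that can be ranked; one reaction energy alone shifts by 14.0 kcal/mol in the median, at least double the 0.2 kcal/mol of a difference; the accuracy of the harmonic treatment is not what these counts test.

This pair: a change of 0.6 kcal/mol in the difference, outside the 0.5 kcal/mol that covers eight pairs in ten; and a ranking is possible in electronic energy (the dimethoxymethyl member lower) but not in free energy.

How often such an estimate holds was counted on some computed cases of the class; for further cases it may hold less often.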